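Which bonds have to be made and broken in `COC(=O)[C:8]1=[CH:1]C[CH:5]=[CH:7]1.FC(F)(F)[CH:6]=[O:9]>>COC(=O)[C:8]1=[CH:7][C@@H:5]2C[C@H:1]1[O:9][C@@H:6]2C(F)(F)F`, and how high is the barrier?

Two bonds have to be made here, C5-C6 and C1-O9, and no single bond of either reactant is cut. The step drawn here, read from left to right, is a hetero-Diels-Alder reaction of a diene with a heterodienophile.

Let us take the two molecules in turn. The diene, `COC(=O)[C:8]1=[CH:1]C[CH:5]=[CH:7]1`, is a five-membered carbon ring with two double bonds, C8-C1 and C5-C7, linked by the single bond C7-C8. The remaining ring atom is a methylene carbon, and it joins C1 to C5. C8 carries a methyl ester group, while C1, C5 and C7 each carry one hydrogen. C1 and C5 are the two ends of the diene.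

The heterodienophile, `[O:9]=[CH:6]C(F)(F)F`, is trifluoroacetaldehyde. Its C6 is double bonded to O9 and carries one hydrogen and the trifluoromethyl group.

Now the changes. C5 bonds to C6, and C1 bonds to O9. C6-O9 drops to a single bond. C8-C1 and C5-C7 each drop to a single bond, and C7-C8 rises to a double bond.

In the product, `COC(=O)[C:8]1=[CH:7][C@@H:5]2C[C@H:1]1[O:9][C@@H:6]2C(F)(F)F`, a new bridge of O9 and C6 spans C1 and C5 beside the methylene carbon, which makes the product a bicyclic ether. C1 now bears O9, C5 bears C6, and C6 bears O9 and the trifluoromethyl group; all three are stereocentres as drawn.

B3LYP-D3(BJ)/def2-SVP for energies, geometries and harmonic frequencies alike, ideal gases at 298.15 K and 1 atm each; in this class two molecules meet at the saddle point, and barriers count from the separated molecules. Three terms lead from the electronic barrier to the free energy of activation: zero-point energy, thermal enthalpy, and minus the temperature times the entropy, each as a change. This step's barrier: 6.8 kcal/mol in electronic energy, 22.7 kcal/mol in free energy; the correction is +15.9 kcal/mol. Taken alone the entropy term amounts to +14.6 kcal/mol; joining two freely moving molecules into one unit at the saddle point trades translation and rotation for vibration. Among 630 steps of this class the correction runs from +14.2 kcal/mol to +15.9 kcal/mol in four cases of five, with +15.1 kcal/mol as its median; the step told here lies at the upper end of that range. An estimate for a further step of the class: its electronic barrier and 15.1 kcal/mol on top, give or take 0.9 kcal/mol; at least four counted steps in five bear that out. Tried on this step: 6.8 kcal/mol and 15.1 kcal/mol add up to 21.9 kcal/mol; the calculation gives 22.7 kcal/mol: 0.8 kcal/mol off, inside the margin.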